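A: The forecaster had the structures, the bonds that change, the level, the medium and the question. It saw no number of the calculation. The reaction it saw was `C[O:7][CH2:1]/[N:4]=[CH:8]\N>>C[O:7][CH:8](N)[N:4]=[CH2:1]`.

B: Read it for me, atom by atom.

A: O7 carries a methyl group and sits on C1. C1 is joined to N4, N4 is doubly bonded to C8, and C8 bears the amino group. On the right, O7 sits on C8 beside the amino group, and N4 is doubly bonded to C1.

B: What has to change?

A: The methoxy group moves from C1 to C8. C8-O7 forms, C1-O7 breaks, C8-N4 drops to a single bond and C1-N4 rises to a double bond. At the transition state the reacting atoms C1, N4, C8 and O7 form a ring of four atoms.

B: What did the forecaster make of the height of the climb?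

A: The forecaster reasoned that a four-membered migration would suffer from poor orbital alignment. It expected that to make the barrier high.

B: And the amino group on C8?

A: The forecaster argued that the amino lone pair would make C8 a poor target for the oxygen, and that it would also spread the positive charge building up as C1-O7 stretched.

B: Where did that leave the transition state?

A: The forecaster reasoned that the product would lose the conjugation of the amino group with the carbon-nitrogen double bond. That loss should push the transition state slightly toward the product side, though not strongly. The forecaster concluded that the geometry would be central overall. It expected both partial carbon-oxygen bonds to be close in length, with C8-O7 a little shorter than C1-O7.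

B: Then the calculation. How high is the climb?

A: Ground rules first: the level is M06-2X/def2-TZVP//B3LYP-D3(BJ)/def2-SVP in the gas phase and the energies are given in electronic energy, unless something else is named; a barrier is counted from the minimum at the reactant end of the path. The calculation gives a barrier in electronic energy above the minimum at the reactant end of the path at M06-2X/def2-TZVP//B3LYP-D3(BJ)/def2-SVP in the gas phase that comes to 71.3 kcal/mol. The blind forecast of 42.0 kcal/mol for the barrier in electronic energy above the minimum at the reactant end of the path at M06-2X/def2-TZVP//B3LYP-D3(BJ)/def2-SVP in the gas phase was 29.3 kcal/mol too low.

B: And the energy change over the whole step?

A: The computed path has a reaction energy in electronic energy between the minima at the two ends of the path at M06-2X/def2-TZVP//B3LYP-D3(BJ)/def2-SVP in the gas phase that comes to 10.6 kcal/mol.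

B: Now the carbon-oxygen bonds, starting with the one that breaks.

A: The optimised structures have C1-O7 at 1.43 Å at the reactant end of the path. Next comes C1-O7 at 2.05 Å at the transition state, and the forecast of 2.02 Å for C1-O7 was 0.03 Å too short, which counts as a hit.

B: The bond that forms?

A: The product carries C8-O7 at 1.43 Å at the product end of the path. Next to that stands C8-O7 at 2.16 Å at the transition state; on this distance, the forecast of 1.95 Å for C8-O7 was 0.21 Å too short. Side by side, C8-O7 at the transition state, 2.16 Å, is longer than C1-O7, 2.05 Å. The forecast that C8-O7 would be the shorter of the two does not hold.

B: What do you use to follow the bonds and atoms from here?

A: Charges are IAO charges and bond orders are Wiberg bond orders in the IAO basis, at B3LYP-D3(BJ)/def2-SVP. The two carbon-oxygen bonds show a C8-O7 bond order of 0.30 at the transition state and a C1-O7 bond order of 0.38. The two carbon-nitrogen bonds show a C8-N4 bond order of 1.25 and a C1-N4 bond order of 1.54.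

B: And the atoms?

A: The oxygen shows -0.40 e on O7 at the reactant end of the path and -0.55 e on O7 at the transition state. The carbon that receives it shows 0.13 e on C8 at the reactant end of the path and 0.26 e on C8 at the transition state. The carbon that gives it up shows 0.05 e on C1 at the reactant end of the path and 0.01 e on C1 at the transition state.

B: How far along is each carbon-oxygen bond at the top?

A: C8-O7 has covered 32% of the way to its product bond order, and C1-O7 has covered 60% of the way to its product bond order. C1-O7 is further along than C8-O7 at the transition state. On average the two forming and breaking bonds stand at 46% of their change in bond order at the transition state. Over the whole path, along the path the bonds change in one stage.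

B: And the overall look of the saddle point?

A: Concerning that look, the blind forecast that the transition state would be central holds: this is a central transition state.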